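Which bonds are made and broken in `[BH3-:6][NH3+:7].CCC[N:5]=[C:4](C)C>>[BH2:6][NH2:7].CCC[NH:5][CH:4](C)C`, and what barrier does the step carry? The step drawn here, read from left to right, is a transfer of two hydrogens from an amine borane to an imine. H7-N5 forms and H6-C4 forms; H7-N7 breaks and B6-H6 breaks. In the amine borane `[BH3-:6][NH3+:7]`, boron B6 is bonded to nitrogen N7. B6 bears three hydrogens, H6 among them, and a formal negative charge; N7 bears three hydrogens, H7 among them, and a formal positive charge. The imine `CCC[N:5]=[C:4](C)C` has a double bond between C4 and N5; C4 bears two methyl groups and N5 a propyl group. C4-N5 drops to a single bond. The products are the uncharged `[BH2:6][NH2:7]`, with two hydrogens each on B6 and N7, and the amine `CCC[NH:5][CH:4](C)C`, whose new bonds put H6 on C4 and the former H7 on N5. The two barriers are taken from the separated molecules; one level serves throughout, B3LYP-D3(BJ)/def2-SVP in the gas phase, for geometries and harmonic frequencies too; in this class two molecules meet at the saddle point. A barrier with zero-point energy is the electronic barrier plus the change in the energy that vibrations retain at absolute zero. This step's barrier: 3.8 kcal/mol in electronic energy, 2.5 kcal/mol with zero-point energy; the correction is -1.3 kcal/mol. -1.3 kcal/mol is the median correction over 78 of the class's steps, and -1.9 kcal/mol to -0.8 kcal/mol holds four in five of them; the step told here lies inside that range. An estimate for a further step of the class: its electronic barrier with 1.3 kcal/mol taken off, give or take 0.6 kcal/mol; at least four counted steps in five bear that out. Checked on this step itself: 2.5 kcal/mol from the rule, 2.5 kcal/mol from the calculation, a distance of 0.0 kcal/mol, inside the margin. On the same geometries the more reliable ωB97M-V/def2-TZVP gives this step an electronic barrier of 11.1 kcal/mol.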